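`CC(=O)OCC[C@@:4]1([Cl:7])[N:3]=[N:8]1`

Two bonds have to be broken, C4-N3 and C4-N8, in `CC(=O)OCC[C@@:4]1([Cl:7])[N:3]=[N:8]1>>CC(=O)OCC[C:4][Cl:7].[N:3]#[N:8]`. The step drawn here, read from left to right, is a loss of dinitrogen from a diazirine to a carbene.

The reactant is a diazirine with a side chain on its ring carbon. Its ring has three atoms, C4, N3 and N8: C4 is joined to each nitrogen by a single bond, and N3 and N8 are joined to each other by a double bond. C4 carries four single bonds: to N3, to N8, to Cl7 and to the carbon of a methylene group. That group begins a chain of two methylene groups, and the second of them is joined to the oxygen of an ester group, whose carbonyl carbon bears a methyl group. The atoms of the chain and of the ester group carry no labels in the reaction, and none of their bonds stands among those that change. N3 and N8 carry no substituent; each has its ring bonds alone. No formal charge is drawn on any atom of the reactant or of the products.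

One molecule on the left gives two molecules on the right. Breaking C4-N3 and C4-N8 opens the ring at C4 and leaves N3 and N8 joined to each other alone. They make up the dinitrogen on the right, where N3-N8 is drawn as a triple bond. The carbon fragment keeps the chain and the ester group as they stood, and C4 now bears two bonds, one to Cl7 and one to the methylene carbon, with no hydrogen drawn on it. C4-Cl7 is drawn as a single bond on both sides of the reaction.

Both barriers count from the reactant at its lowest located minimum, at B3LYP-D3(BJ)/def2-SVP, with geometries and harmonic frequencies of that level, as an ideal gas at 298.15 K and 1 atm; in this class one molecule passes through the saddle point. A Gibbs free energy of activation adds to the electronic barrier the changes in zero-point energy, thermal enthalpy and, times minus the temperature, entropy. This reaction's barrier: 35.1 kcal/mol in electronic energy, 32.1 kcal/mol in free energy; the correction is -3.0 kcal/mol. One molecule keeps its translation and nearly all its rotation: the entropy term alone comes to -0.9 kcal/mol. 53 reactions counted for the class: a median correction of -2.1 kcal/mol, four in five between -2.8 kcal/mol and -1.3 kcal/mol; here it lies under that range. Among these reactions a correction of -2.1 kcal/mol brought the electronic barrier to the one in free energy, within a margin of 0.8 kcal/mol, in at least four cases in five. What the median correction gives here, 33.0 kcal/mol, misses the computed 32.1 kcal/mol by 0.9 kcal/mol: outside the margin.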